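The question is how high the barrier of `Clc1ccc([CH:2]=[N+:7]=[N-:5])cc1.FC(F)C[C:8]#[CH:9]>>FC(F)C[C:8]1=[CH:9][C@H:2](c2ccc(Cl)cc2)[N:7]=[N:5]1` lies and what its transition state looks like.

The forecaster thought that C2 would be the more nucleophilic end of the dipole and would attack the alkyne terminus C9. As drawn, from left to right, this step is a 1,3-dipolar cycloaddition of a diazo compound to an alkyne. In the drawing, C2 carries one hydrogen and the para-chlorophenyl ring, and it is joined to N7, which is joined to the end nitrogen N5. C9 is the terminal alkyne carbon, and C8 carries a methylene group linked to the difluoromethyl group. Two bonds form, C2-C9 and N5-C8, and the drawn product is a five-membered ring of C2, N7, N5, C8 and C9.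

The forecaster reasoned that the aryl group on C2 would stabilise the dipole and raise the barrier somewhat. It reasoned that the difluoromethyl group would lower the accepting orbital of the alkyne and make C9 a better target. It judged that these effects would pull in opposite directions, and that the entropic cost of joining two molecules would weigh heavily. The forecaster thought that the forming bond to C9 would carry the bonding interaction, so the C2-C9 distance should be the shorter one. The N5-C8 distance should stay the longer one. The forecaster reasoned that trading pi bonds for sigma bonds within a ring would make the step strongly exergonic, so the transition state should lie early.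

Now the calculation, starting with the two molecules. Partner A is `[N-:5]=[N+:7]=[CH:2]c1ccc(Cl)cc1`, which bears C2, N5 and N7, and partner B is `[CH:9]#[C:8]CC(F)F`, which bears C8 and C9. Two pairings of frontier orbitals are open to them. The gap from the HOMO of partner B to the LUMO of partner A at B3LYP-D3(BJ)/def2-SVP, 5.9 eV, is smaller than the gap from the HOMO of partner A to the LUMO of partner B at B3LYP-D3(BJ)/def2-SVP, 6.4 eV.

For the energies that come next, unless something else is named, barriers are counted from the separated molecules and given in free energy (low modes after Grimme, 1 atm), in the gas phase, at B3LYP-D3(BJ)/def2-TZVP//B3LYP-D3(BJ)/def2-SVP. Between the two sides of the drawn reaction the calculation gives a -26.7 kcal/mol reaction energy between the separate, relaxed molecules of the two sides, in free energy (low modes after Grimme, 1 atm) at B3LYP-D3(BJ)/def2-TZVP//B3LYP-D3(BJ)/def2-SVP in the gas phase. The barrier splits into the cost of bending each partner and the interaction that the bent partners then have with each other. The 18.1 kcal/mol of electronic energy to distort partner A, the 9.9 kcal/mol of electronic energy to distort partner B and the electronic interaction energy of -16.2 kcal/mol between them add up to the barrier of 11.8 kcal/mol in electronic energy above the separated molecules at B3LYP-D3(BJ)/def2-SVP in the gas phase. Of the two bending costs, the electronic distortion energy of partner B at B3LYP-D3(BJ)/def2-SVP in the gas phase, 9.9 kcal/mol, is smaller than that of partner A, 18.1 kcal/mol.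

The free-energy barrier is what the question asks for. With the saddle point and the minima on both sides kept as optimised at B3LYP-D3(BJ)/def2-SVP, the barrier in free energy (low modes after Grimme, 1 atm) above the separated molecules in the gas phase comes to 26.5 kcal/mol at B3LYP-D3(BJ)/def2-SVP, 32.1 kcal/mol at B3LYP/6-31G(d), 30.4 kcal/mol at ωB97M-V/def2-TZVP, 29.7 kcal/mol at ωB97X-D/def2-SVP and 29.5 kcal/mol at B3LYP-D3(BJ)/def2-TZVP. The blind forecast of 27.0 kcal/mol for the barrier in free energy (low modes after Grimme, 1 atm) above the separated molecules at B3LYP-D3(BJ)/def2-TZVP//B3LYP-D3(BJ)/def2-SVP in the gas phase turned out 2.5 kcal/mol too low.

The geometry of the saddle point comes next, and along the path the bonds change in one stage. The optimised structure has a single imaginary frequency of 469i cm-1 and a C2-C9 distance of 2.21 Å at the transition state. The forecast of 2.20 Å for C2-C9 turned out 0.01 Å too short, which counts as a hit. At the nitrogen end the same structure has an N5-C8 distance of 2.35 Å. The forecast of 2.55 Å for N5-C8 turned out 0.20 Å too long. For comparison, the ring as closed has a C2-C9 distance of 1.49 Å at the product end of the path and an N5-C8 distance of 1.44 Å.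

Distances alone leave open how far the electrons have moved, and bond orders speak to that. Here, by bond order is meant the Wiberg bond order in the IAO basis, by charge the IAO charge, at B3LYP-D3(BJ)/def2-SVP. The saddle point has C2-C9 with a bond order of 0.31 at the transition state and N5-C8 with a bond order of 0.25. The bonds already present in the two partners stand at C2-N7 with a bond order of 1.26, N5-N7 with a bond order of 2.27 and C9-C8 with a bond order of 2.55. Measured against the ring, C2-C9 has covered 31% of the way to its product bond order, and N5-C8 has covered 23% of the way to its product bond order. The two forming bonds have made 27% of their change in bond order on average, and the structure has a synchronicity of 0.86 at the transition state. The blind forecast that the transition state would be early holds: the transition state is early. For steps of this kind the more reliable ωB97M-V/def2-TZVP puts the reaction energy about 8 kcal/mol lower than B3LYP-D3(BJ)/def2-TZVP does, which would make it about -35 kcal/mol in free energy for this step.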